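`[H]/[N:6]=[C:5](\C)N.C[O:8][CH2:7]C`

Note to self, start at the reacting atoms. In acetamidine, C5 carries a methyl group and an amino group and is double-bonded to N6, and N6 carries one hydrogen; in ethyl methyl ether, O8 stands between a methyl group and C7, the methylene end of the ethyl group. The step as drawn: `[H]/[N:6]=[C:5](\C)N.C[O:8][CH2:7]C>>C[O:8][C@:5](C)(N)[NH:6][CH2:7]C`. This step is classed by the bonds that change in it: a carbon-nitrogen bond forms, a carbon-oxygen bond forms, a carbon-oxygen bond breaks and a carbon-nitrogen double bond becomes a single bond; the other members are steps that start from two molecules, taken from a public data set and computed anew, that share this pattern. For the class it counts which bonds change and which of them share an atom, nothing else in the molecules; no member has more than 10 non-hydrogen atoms. Taking the ether apart: C7-O8 breaks, which separates the ethyl group from the methoxy oxygen. On the amidine side, C7-N6 forms and O8-C5 forms, while C5-N6 drops to a single bond. Two bonds form, one breaks, and one drops in order, all among the same four atoms. At the saddle point, C5, N6, C7 and O8 form a ring of four atoms. What is new in the product is the pair of bonds C7-N6 and O8-C5. C5 is now a saturated carbon with a defined configuration as drawn, bearing a methyl group, an amino group, a methoxy group and N6. N6 now bears the ethyl group and one hydrogen. Barriers from the separated molecules, in electronic energy, in the gas phase, on geometries optimised at B3LYP-D3(BJ)/def2-SVP. From M06-2X/def2-TZVP to ωB97M-V/def2-TZVP this step's barrier goes from 83.7 kcal/mol to 79.7 kcal/mol: by -4.0 kcal/mol. In its class, 70 steps computed alike, the same change comes to -2.6 kcal/mol in the median and to between -3.7 kcal/mol and -1.7 kcal/mol in eight of ten: this step lies under the lower end of that span. For a next step computed alike expect the barrier at ωB97M-V/def2-TZVP within 1.1 kcal/mol of its barrier at M06-2X/def2-TZVP plus the class's median: the sum lay that near in eight of ten or more of the steps counted. Left as it stands, this step's 83.7 kcal/mol at M06-2X/def2-TZVP lies 4.0 kcal/mol from its barrier at ωB97M-V/def2-TZVP; with the median added the sum reads 81.1 kcal/mol and misses by 1.4 kcal/mol: outside the allowance. This step is itself among the 70 steps counted.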